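For the step `c1ccc(cn1)/C=N/c1cc(c(OC[CH:4]=[CH2:7])[c:8]c1C)C(C)C>>c1c(/C=N/c2cc(C(C)C)c3[c:8]([C@H:4]([CH2:7])CO3)c2C)cccn1`, how high is the barrier to the new carbon-carbon bond, and where does the step come out in energy?

This is a five-membered ring closure by an aryl radical on an allyl group.

Begin with the drawn structures. The reactant carries its radical centre on C8, a ring carbon flanked by the carbon that bears the ether oxygen and by the carbon that bears the methyl group. The allyl group hangs from that oxygen: a methylene unit, then C4, then the terminal C7, with a double bond between C4 and C7. The isopropyl group stands on the ring carbon next to the oxygen-bearing one, and the imine, which carries a pyridine ring, stands next to the methyl-bearing one.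

One bond forms, C4-C8, and none is drawn as breaking. C7-C4 becomes a single bond, and the product carries its radical centre on C7, a methylene group attached to the new ring at C4.

How far apart are C4 and C8 at the saddle, and how much has C7-C4 stretched there? The computed structure shows C4-C8 of length 2.34 Å in the transition state and C7-C4 at 1.34 Å at the transition state. For comparison, the drawn double bond has a C7-C4 distance of 1.32 Å at the start of the path. With the ring closed, the structure has C7-C4 at 1.48 Å in the path's last minimum and C4-C8 at 1.52 Å at the product end of the path.

Now the energies. The measure is gas-phase electronic energy, from the starting minimum. The neural network potential OrbMol v2 provided geometries and energies. How high is the climb? This step has a 2.3 kcal/mol barrier. And where does it come out? The computation gives a reaction energy of -34.2 kcal/mol, from start to end of the path. The path was traced from one starting conformer. The potential imitates ωB97M-V/def2-TZVPD.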